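The question is how high the barrier of this step stands at three levels of theory on the same geometries, and what shift each further level brings.

On the left of `Fc1ccccc1[C:3]#[N+:8][CH-:6][C:1](C(F)(F)F)=[O:2]>>Fc1ccccc1-[c:3]1[o:2][c:1](C(F)(F)F)[cH:6][n:8]1`, C3 carries a phenyl ring with a fluorine atom beside the point of attachment, and C3 is triply bonded to N8, which bears the formal positive charge. C6, next to N8, holds one hydrogen and the formal negative charge. C6 is joined to C1, and C1 carries the trifluoromethyl group and the carbonyl oxygen O2.

The drawn product holds a five-membered ring. The new bond that closes it is C3-O2. C1-O2 drops to a single bond, C3-N8 drops from a triple to a double bond, and C6-C1 gains double-bond character.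

The step drawn here, read from left to right, is a ring closure of a C-acyl nitrile ylide to an oxazole.

The saddle point and the minima on both sides were optimised at B3LYP-D3(BJ)/def2-SVP in gas phase, and every other level here is a single point on those geometries. The drawing gives bonds and charges, and it gives no energies. What is the barrier at the level of those geometries? What does the whole step release? What value does each further level give, and what is its shift?

Energies are given in electronic energy at B3LYP-D3(BJ)/def2-SVP in the gas phase and a barrier is counted from the reactant at its lowest located minimum, unless something else is named. Starting from the ylide, the path crosses the saddle point with a barrier of 1.5 kcal/mol at B3LYP-D3(BJ)/def2-SVP in the gas phase, in electronic energy, above the reactant at its lowest located minimum. The oxazole then lies at the end of the path, with a -37.4 kcal/mol reaction energy at B3LYP-D3(BJ)/def2-SVP in the gas phase, in electronic energy, between the reactant and the product, each at its lowest located minimum.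

The next level in turn keeps the name of the method and changes the basis set. For the ring closure, the calculation has a barrier of 0.6 kcal/mol at B3LYP-D3(BJ)/6-31G(d)//B3LYP-D3(BJ)/def2-SVP in the gas phase, in electronic energy, above the reactant at its lowest located minimum. The whole step comes out with a -39.6 kcal/mol reaction energy at B3LYP-D3(BJ)/6-31G(d)//B3LYP-D3(BJ)/def2-SVP in the gas phase, in electronic energy, between the reactant and the product, each at its lowest located minimum. With B3LYP-D3(BJ)/def2-SVP as the reference, B3LYP-D3(BJ)/6-31G(d)//B3LYP-D3(BJ)/def2-SVP moves the barrier, counted from the reactant at its lowest located minimum, by no more than 0.9 kcal/mol, in electronic energy in the gas phase: the two values count as about the same.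

The last level changes both the method and the basis set. Its saddle point energy amounts to a barrier of 0.8 kcal/mol at ωB97M-V/def2-TZVP//B3LYP-D3(BJ)/def2-SVP in the gas phase, in electronic energy, above the reactant at its lowest located minimum. From ylide to oxazole, the computed value is a -45.6 kcal/mol reaction energy at ωB97M-V/def2-TZVP//B3LYP-D3(BJ)/def2-SVP in the gas phase, in electronic energy, between the reactant and the product, each at its lowest located minimum. With B3LYP-D3(BJ)/def2-SVP as the reference, ωB97M-V/def2-TZVP//B3LYP-D3(BJ)/def2-SVP moves the barrier, counted from the reactant at its lowest located minimum, by no more than 0.7 kcal/mol, in electronic energy in the gas phase: the two values count as about the same.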